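Notes on a fork, for later. Both paths start from the same two molecules, and what differs is which end meets which. The first molecule is `c1ccc([N-:1][N+:5]#[CH:6])cc1`: N1 carries the phenyl ring and the formal negative charge, N5 carries the formal positive charge, and C6, with its one hydrogen, is triple-bonded to N5. The second is `CC(=O)[C:7](C)=[CH2:3]`: C7 carries an acetyl group and a methyl group and is double-bonded to C3, a methylene end. So the first molecule offers the two ends N1 and C6, and the second offers the two ends C7 and C3. Each end of one has to bond to an end of the other, and there are two ways of pairing them.

Way one is the substituted carbon at carbon path, `c1ccc([N-:1][N+:5]#[CH:6])cc1.CC(=O)[C:7](C)=[CH2:3]>>CC(=O)[C@@:7]1(C)[CH:6]=[N:5][N:1](c2ccccc2)[CH2:3]1`. C6-C7 and N1-C3 form, giving `CC(=O)[C@@:7]1(C)[CH:6]=[N:5][N:1](c2ccccc2)[CH2:3]1`: the ring runs C7, C6, N5, N1, C3, with C3 between C7 and N1. Way two is the substituted carbon at nitrogen path, `c1ccc([N-:1][N+:5]#[CH:6])cc1.CC(=O)[C:7](C)=[CH2:3]>>CC(=O)[C@:7]1(C)[N:1](c2ccccc2)[N:5]=[CH:6][CH2:3]1`. C6-C3 and N1-C7 form, giving `CC(=O)[C@@:7]1(C)[CH2:3][CH:6]=[N:5][N:1]1c1ccccc1`: the ring runs C7, N1, N5, C6, C3, with C3 between C7 and C6, and C7, acetyl and methyl groups included, bonded directly to the nitrogen that carries the phenyl ring. On both paths two bonds form, C7-C3 drops to a single bond, and the product has a double bond between C6 and N5.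

What is open? What do the forming bonds look like at each saddle point? What barrier does each path have? And how do the two products compare in energy?

At both saddle points the reacting atoms form a ring of five atoms, and the carbonyl group on C7 is s-trans. Take the substituted carbon at carbon path to begin with. The optimised structure has lengths of 2.32 Å for C6-C7 and 2.35 Å for N1-C3 at the transition state of the substituted carbon at carbon path. Next, how much of each new bond is there? Here the bond orders are of Wiberg's kind, in the IAO basis, at B3LYP-D3(BJ)/def2-SVP. C6-C7 stands at 23% of its change in bond order at the transition state of the substituted carbon at carbon path, and N1-C3 stands at 24% of its change in bond order.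

Now the substituted carbon at nitrogen path, same two questions. The computed structure has lengths of 2.28 Å for C6-C3 and 2.66 Å for N1-C7 at the transition state of the substituted carbon at nitrogen path. C6-C3 stands at 26% of its change in bond order, and N1-C7 stands at 12% of its change in bond order.

Energies next, with the convention for them: unless something else is named, barriers are counted from the separated molecules and given in electronic energy, in the gas phase, at ωB97M-V/def2-TZVP//B3LYP-D3(BJ)/def2-SVP. Which path has the lower barrier, and by how much? In the calculation, from the substituted carbon at nitrogen path to the substituted carbon at carbon path the barrier in electronic energy above the separated molecules at ωB97M-V/def2-TZVP//B3LYP-D3(BJ)/def2-SVP in the gas phase goes up by 3.1 kcal/mol, from 1.3 kcal/mol to 4.4 kcal/mol. The substituted carbon at nitrogen path is favoured over the substituted carbon at carbon path, of the paths computed.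

Where do the two saddle points lie along their paths? The transition state is early in both paths. And how do the two new bonds compare within the substituted carbon at carbon path? N1-C3 and C6-C7 are about equally far along at the transition state of the substituted carbon at carbon path.

Then the products. The reaction energy in electronic energy between the separate, relaxed molecules of the two sides at ωB97M-V/def2-TZVP//B3LYP-D3(BJ)/def2-SVP in the gas phase on the substituted carbon at nitrogen path, -67.5 kcal/mol, is lower than that on the substituted carbon at carbon path, -65.5 kcal/mol.

What do the barriers look like at the level of the geometries? The barrier in electronic energy above the separated molecules at B3LYP-D3(BJ)/def2-SVP in the gas phase on the substituted carbon at carbon path, 1.1 kcal/mol, is higher than that on the substituted carbon at nitrogen path, -3.6 kcal/mol.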